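In `C[C:10](=[O:2])[C:6](c1ccccn1)=[C:8]=[O:3].C[CH:9]=[O:1]>>C[C:10]1=[C:6](c2ccccn2)[C:8](=[O:3])[O:1][C@H:9](C)[O:2]1` the bonds to be made are O2-C9 and C8-O1, and no bond is broken outright. As drawn, from left to right, this step is a [4+2] cycloaddition of an alpha-oxoketene with a carbonyl compound to a 1,3-dioxin-4-one.

What are the two molecules? The ketene `C[C:10](=[O:2])[C:6](=[C:8]=[O:3])c1ccccn1` has C6 double-bonded to C8, and C8 double-bonded to O3. C6 also carries a pyridine ring, attached through the ring carbon next to the nitrogen, and an acetyl group whose carbonyl carbon is C10 and whose oxygen is O2. The partner `C[CH:9]=[O:1]` is acetaldehyde: C9 carries a methyl group and a hydrogen and is double-bonded to O1.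

Which atoms of the two molecules meet? O2-C9 joins the acetyl oxygen to the aldehyde carbon. C8-O1 joins the ketene carbon to the aldehyde oxygen.

What becomes of the drawn double bonds? C9-O1 drops to a single bond. O2-C10 drops to a single bond. C6-C8 drops to a single bond. C10-C6 rises to a double bond.

What stands at the reacting atoms in the product? The product `C[C:10]1=[C:6](c2ccccn2)[C:8](=[O:3])[O:1][C@H:9](C)[O:2]1` has a six-membered ring of O2, C9, O1, C8, C6 and C10. C9 carries two oxygens, O1 and O2, besides its methyl group and hydrogen, and is drawn as a stereocentre of one configuration. C8 carries O3 as its carbonyl oxygen and O1 as its ester oxygen. C10 carries O2 and its methyl group.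

No structure was relaxed in a solvent model: each such model acts on the gas-phase geometries as they are; as its zero a barrier has the separated molecules; barriers are told in electronic energy, at B3LYP-D3(BJ)/def2-SVP. For this step a barrier of 4.0 kcal/mol in the gas phase stands beside one of 5.4 kcal/mol in a conductor-like polarizable continuum model of toluene; the shift with the change of medium is +1.4 kcal/mol. Taking the 86 counted steps of the class together, the shift of the barrier has +1.4 kcal/mol as its median and +0.6 kcal/mol to +1.8 kcal/mol as the span of eight in ten; this step belongs to those counted and lies within that span. Should a further step of the class come up, the barrier in the conductor-like model of toluene is estimated as the one in the gas phase plus 1.4 kcal/mol, in most cases within 0.8 kcal/mol (so far does the span reach from its median); what the margin covers is the shift's spread among the counted steps, not a model's error; the margin of this class is larger than half of its median shift (0.8 kcal/mol against 1.4 kcal/mol): in eight of ten counted steps the barrier shifts the same way, by +0.6 kcal/mol at one end and +1.8 kcal/mol at the other. For the step at hand, 4.0 kcal/mol plus 1.4 kcal/mol gives 5.4 kcal/mol, the very value computed in the conductor-like model of toluene, to the tenth; with nothing added the gap would be 1.4 kcal/mol.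

How often such an estimate holds was counted on some computed cases of the class; for further cases it may hold less often.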